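`[H]/N=[C:4](/O)[CH:5](O)[C-:9]=[NH2+:7]`

C4-C9 has to be made and C4-C5 has to be broken in the reaction `[H]/N=[C:4](/O)[CH:5](O)[C-:9]=[NH2+:7]>>[H]/N=[C:4](O)\[C:9]([NH2:7])=[CH:5]\O`. In this step, as in every member of its class, a carbon-carbon bond forms, a carbon-carbon bond breaks, a carbon-carbon single bond becomes a double bond and a carbon-nitrogen double bond becomes a single bond; the members are steps that start from one molecule, all from a public data set and recomputed here. Membership goes by the changing bonds and by which of them share an atom, not by what else the molecule bears; the largest member has 9 non-hydrogen atoms. The reactant is one neutral molecule built on a chain of three carbons, C4, C5 and C9 in a row, with formal charges of opposite sign on two neighbouring atoms. C4 stands at one end of the chain; it bears a hydroxyl group and a double bond to an imine nitrogen that carries one hydrogen. C5, in the middle, bears one hydrogen and a hydroxyl group. C9, at the other end, has two neighbours, C5 and N7, and bears no hydrogen; it is drawn with a negative formal charge and a double bond to N7, which carries two hydrogens and a positive formal charge. C4-C9 forms between the two ends of the chain, and C4-C5 breaks in the same step. C9-N7 drops to a single bond, and C9-C5 rises to a double bond. At the saddle point C4, C5 and C9 make up a three-membered ring, with N7 outside it. In the product, drawn with no formal charges, C9 bears C4, the amino group of N7 and the new double bond to C5. B3LYP-D3(BJ)/def2-SVP, gas phase, for energies, geometries and harmonic frequencies alike; in this class one molecule passes through the saddle point, and both barriers count from the minimum at the reactant end of the path. The zero-point energy is the vibrational energy left at absolute zero; the saddle point's share less the starting point's is added to the electronic barrier. This step's barrier is 24.1 kcal/mol in electronic energy and 22.6 kcal/mol with zero-point energy: a correction of -1.5 kcal/mol. Counted over 114 of the class's steps, the correction has a median of -1.7 kcal/mol; the middle four fifths reach from -2.2 kcal/mol to -1.3 kcal/mol; the step told here lies inside that range. To estimate a further step of this class, take 1.7 kcal/mol off its electronic barrier and expect to be within 0.5 kcal/mol, as for at least four in five counted steps. What the median correction gives here, 22.4 kcal/mol, misses the computed 22.6 kcal/mol by 0.2 kcal/mol: inside the margin.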